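`[CH:9]#[N+:2][CH2-:7].C[C:6](C)=[CH2:1]`

Two methyl groups sit on C6 of `C[C:6](C)=[CH2:1]`, one of the two carbons of its double bond, while C1, the other carbon of that bond, carries two hydrogens and no further group. This molecule is isobutene, a hydrocarbon with a single carbon-carbon double bond. Its partner, `[CH:9]#[N+:2][CH2-:7]`, is a chain of three heavy atoms, C9, N2 and C7, and no group other than hydrogen stands on any of them: C9 carries one hydrogen, C7 carries two, and N2 carries none. A triple bond joins C9 to N2, and a single bond joins N2 to C7. The formal positive charge stands on N2 and the formal negative charge on C7, so the molecule as a whole is neutral.

The two ends of the chain meet the two carbons of the double bond. C9-C6 forms, joining the end of the chain that bears one hydrogen to the carbon that bears the methyl groups, and C7-C1 forms, joining the two methylene carbons. In the same step, C6-C1 drops to a single bond. No bond breaks.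

The product, `C[C:6]1(C)[CH:9]=[N:2][CH2:7][CH2:1]1`, is a cyclic imine. Its ring has five members, four carbons and one nitrogen. Going round from the carbon with the methyl groups, the atoms run C6, C9, N2, C7, C1, and C1 is bonded back to C6. Both methyl groups stay on C6, which is now a ring carbon with four carbon neighbours and no hydrogen. C9 keeps its hydrogen and stands next to C6, with a double bond to N2. C7 and C1 are the two methylene groups of the ring, side by side between N2 and C6. The product carries no formal charges.

For this reaction's class there is a card, counted over 36 reactions that we computed ourselves; as drawn, each is a 1,3-dipolar cycloaddition of a nitrile ylide to an alkene, and each has a path that joins its two ends; all of them are computed here along the path that bonds the substituted carbon of the alkene to the nitrile carbon of the dipole, and pair a nitrile ylide with a 1,1-disubstituted alkene or a monosubstituted alkene. Energies are electronic energies at ωB97M-V/def2-TZVP//B3LYP-D3(BJ)/def2-SVP in the gas phase; a barrier counts from the separated molecules. Eight of ten barriers of the card lie between 0.2 kcal/mol and 10.2 kcal/mol; the median is 4.7 kcal/mol. The card's test on itself: each member is left out in turn and given the median of the others; the mean absolute error is 3.7 kcal/mol, and 22% of the estimates lie within two kcal/mol. The card's estimate for this reaction, made without it, comes to 4.6 kcal/mol. The calculation gives a barrier of 10.5 kcal/mol. This barrier lies over the upper end of the span in which eight of ten of the card's barriers lie. The estimate is 5.9 kcal/mol too low; this miss is larger than the card's mean error, 3.7 kcal/mol. At the saddle point, C9-C6: between 2.39 Å and 2.56 Å in eight of ten of the card's reactions, 2.48 Å by the card's estimate, 2.42 Å in the calculation; C7-C1: between 2.36 Å and 2.51 Å in eight of ten of the card's reactions, 2.44 Å by the card's estimate, 2.44 Å in the calculation. Judged by how far the bond changes have come, the transition state is early.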